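`CC(C)(C)/[CH:9]=[CH:8]/[CH2:1][B:7](Cl)Cl>>CC(C)(C)[C@@H:9]([CH:8]=[CH2:1])[B:7](Cl)Cl`

`N#CC/[CH:9]=[CH:8]/[CH2:1][B:7](Cl)Cl>>N#CC[C@H:9]([CH:8]=[CH2:1])[B:7](Cl)Cl`

Taken from left to right as drawn, each of the two reactions is a 1,3-borotropic shift of an allylboron compound.

The tert-butyl member and the cyanomethyl member differ in a single change: the group on C9 is tert-butyl in one and cyanomethyl in the other. On the left-hand side of each reaction stands an allylboron compound: B7, carrying two chlorines, is bonded to the methylene carbon C1, C1 is bonded to C8, and C8 is double-bonded to C9. On the right-hand side stands its isomer, in which B7 with its two chlorines is bonded to C9, and C8 and C1 make up a vinyl group on C9. Both members change the same bonds. B7-C9 forms and is new on the right-hand side. B7-C1 breaks and is gone. C1-C8 rises to a double bond, and C8-C9 drops to a single bond. The varied group sits directly on C9, an atom whose bonds change, on both sides of each reaction. On the left-hand side it is attached to the alkene carbon that is not bonded to C1; on the right-hand side it shares C9 with B7 and the vinyl group. In the tert-butyl member the central carbon of the group is bonded to C9. In the cyanomethyl member a methylene carbon is bonded to C9, and the cyano group stands on that methylene carbon.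

What is compared throughout is the reaction energy at B3LYP-D3(BJ)/def2-SVP in the gas phase; which member has the lower, that is the more negative, reaction energy is said only for differences above 1.0 kcal/mol; one definition serves both members: right-hand side less left-hand side, taken between the reactant and the product, each at its lowest located minimum; neither kind of energy has structures of its own: structures and harmonic frequencies are those of B3LYP-D3(BJ)/def2-SVP; the zero-point-corrected energy of a molecule is its electronic energy together with what its harmonic vibrations hold at absolute zero. In electronic energy, 3.4 kcal/mol is computed as the reaction energy of the tert-butyl member, 1.7 kcal/mol as that of the cyanomethyl member; the cyanomethyl member's reaction energy is the lower of the two, by 1.7 kcal/mol. The tert-butyl member has a reaction energy of 3.4 kcal/mol in the zero-point-corrected energy, the cyanomethyl member one of 1.9 kcal/mol; the difference comes to 1.5 kcal/mol, and the lower value belongs to the cyanomethyl member. The cyanomethyl member's reaction energy less the tert-butyl member's equals the energy of an exchange on paper, in which the cyanomethyl member's reaction runs forwards and the tert-butyl member's backwards. The tert-butyl member's reaction energy shifts by 0.0 kcal/mol between electronic energy and the zero-point-corrected energy; the cyanomethyl member's shifts by +0.2 kcal/mol; that takes the difference from -1.7 kcal/mol to -1.5 kcal/mol: a change of 0.2 kcal/mol. For this class the count runs over 128 pairs, which draw on 93 reactions: signs aside, the median is 0.2 kcal/mol for a reaction energy's shift and 0.4 kcal/mol for a difference's change, and 0.5 kcal/mol bounds the change in eight pairs out of ten; 103 pairs can be ranked in electronic energy, and in the zero-point-corrected energy the ranking is unchanged in 102, reversed in none and lost, as too close, in 1; this pair is one of the pairs counted for the class. If a pair is a new one of this class, the difference in electronic energy serves as the estimate in the zero-point-corrected energy, to within 0.5 kcal/mol eight times out of ten; the ranking is kept in 102 of 103 ranked pairs; for a single reaction energy the median shift, 0.2 kcal/mol, is not above the 0.4 kcal/mol by which a difference changes; the 0.5 kcal/mol reflects how the differences scatter, not how accurate the harmonic treatment is. This pair's own difference changes by 0.2 kcal/mol between the two settings, within the rule's 0.5 kcal/mol; in electronic energy as in the zero-point-corrected energy, the lower reaction energy belongs to the cyanomethyl member.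

How often such an estimate holds was counted on some computed cases of the class; for further cases it may hold less often.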